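`CC(=O)OC[C@:8]1(C(F)(F)F)[CH2:9][C:2](=O)[O:7]1`

Student: If the acetoxymethyl group on C8 of this ring is replaced by a 3-fluorophenyl group, what happens to the barrier to splitting the ring, and what changes at its transition state?

Tutor: Let us begin with the drawings. The two reactants are `CC(=O)OC[C@:8]1(C(F)(F)F)[CH2:9][C:2](=O)[O:7]1` and `O=[C:2]1[CH2:9][C@:8](c2cccc(F)c2)(C(F)(F)F)[O:7]1`. Each holds a four-membered ring. Its atoms are C8, C9, C2 and O7; C2 carries a carbonyl oxygen, and C8 carries a trifluoromethyl group beside the group that varies. The step splits the ring in two, and for the acetoxymethyl case it is written `CC(=O)OC[C@:8]1(C(F)(F)F)[CH2:9][C:2](=O)[O:7]1>>CC(=O)OC[C:8](C(F)(F)F)=[O:7].O=[C:2]=[CH2:9]`. C9-C8 breaks and O7-C2 breaks, while C9-C2 rises to a double bond and C8-O7 rises to a double bond. The varied group sits directly on C8, an atom that loses a bond. How high is the barrier in each member? Which of the two breaking bonds answers to the change on C8, and what becomes of the charges on the ring atoms?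

Take the energy to begin with. Barriers are counted from the reactant at its lowest located minimum; unless something else is named they are given in electronic energy, in the gas phase, at ωB97M-V/def2-TZVP//B3LYP-D3(BJ)/def2-SVP. The calculation finds that going from the acetoxymethyl member to the 3-fluorophenyl member raises the barrier in electronic energy above the reactant at its lowest located minimum at ωB97M-V/def2-TZVP//B3LYP-D3(BJ)/def2-SVP in the gas phase by 3.9 kcal/mol, from 54.3 kcal/mol to 58.2 kcal/mol.

Now the two transition states, one beside the other. The bond orders are of Wiberg's kind, in the IAO basis and the charges are IAO charges, at B3LYP-D3(BJ)/def2-SVP. The group stands on C8, and the bond to look at next is C9-C8. In the optimised structures, C9-C8 at the transition state of the 3-fluorophenyl member, 2.18 Å, is longer than that bond at the transition state of the acetoxymethyl member, 1.84 Å. The other breaking bond is O7-C2, between the ring oxygen and the carbonyl carbon. How long is it? O7-C2 at the transition state of the 3-fluorophenyl member, 1.85 Å, is shorter than that bond at the transition state of the acetoxymethyl member, 2.27 Å. How do the two bonds stand against each other within one member? At the transition state of the acetoxymethyl member, C9-C8 is less advanced than O7-C2, while C9-C8 and O7-C2 are about equally far along at the transition state of the 3-fluorophenyl member. As for the place on the path, the transition state is late in both members.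

Where does the step end? Computed for the separated products, the reaction energy in electronic energy between the separate, relaxed molecules of the two sides at ωB97M-V/def2-TZVP//B3LYP-D3(BJ)/def2-SVP in the gas phase for the 3-fluorophenyl member, 32.3 kcal/mol, is lower than that for the acetoxymethyl member, 36.0 kcal/mol.

Then the charges, atom by atom. On C8 itself, the charge on C8 at the transition state of the acetoxymethyl member, 0.28 e, and that at the transition state of the 3-fluorophenyl member, 0.29 e, are about the same. At the two atoms that part from the ring bonds, the charge on O7 at the transition state of the 3-fluorophenyl member, -0.46 e, is more positive than that at the transition state of the acetoxymethyl member, -0.60 e, and the charge on C9 at the transition state of the 3-fluorophenyl member, -0.44 e, is more negative than that at the transition state of the acetoxymethyl member, -0.41 e. That leaves C2, the carbonyl carbon. The charge on C2 at the transition state of the acetoxymethyl member, 0.57 e, is more positive than that at the transition state of the 3-fluorophenyl member, 0.49 e.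

Does the charge on C2 go along with the barrier in this pair?

In this pair the lower barrier in electronic energy above the reactant at its lowest located minimum at ωB97M-V/def2-TZVP//B3LYP-D3(BJ)/def2-SVP in the gas phase goes with the more positive charge on C2 at the transition state.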